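The bonds to be made and broken are read from the labelled reaction `C[Si](C)(C)[C:2](=[CH2:5])/[CH:7]=[CH:8]\[CH3:9]>>C[Si](C)(C)/[C:2]([CH3:5])=[CH:7]/[CH:8]=[CH2:9]`: H9-C9 breaks and H9-C5 forms. The step drawn here, read from left to right, is a [1,5]-sigmatropic hydrogen shift. The reactant `[CH2:5]=[C:2](/[CH:7]=[CH:8]\[CH3:9])[Si](C)(C)C` is a conjugated diene with a methyl group at one end of its carbon chain. The chain runs C5, C2, C7, C8, C9. C5 is a terminal methylene carbon, double-bonded to C2. C2 carries the trimethylsilyl group and bears no hydrogen, and a single bond joins it to C7. C7 and C8 each carry one hydrogen and share the second double bond, drawn with C2 and C9 on the same side of it. C9 is the methyl carbon of the chain, and H9 is one of its three hydrogens. The silicon atom and its three methyl groups stand outside the set of reacting atoms: none of their bonds changes. The molecule is neutral, with no formal charge on any atom, and neither side of the reaction holds a ring. All four carbon-carbon bonds of the chain change in the same step: C9-C8 rises to a double bond, C7-C2 rises to a double bond, C8-C7 drops to a single bond and C2-C5 drops to a single bond. In the product `[CH2:9]=[CH:8]/[CH:7]=[C:2](\[CH3:5])[Si](C)(C)C`, C5 is a new methyl group on C2, which retains the trimethylsilyl group and now has its double bond to C7, with silicon and C8 drawn on opposite sides of that bond; C9 is now a terminal methylene carbon. Barriers from the reactant at its lowest located minimum, in electronic energy, in the gas phase, on geometries optimised at B3LYP-D3(BJ)/def2-SVP. From B3LYP-D3(BJ)/def2-SVP to ωB97M-V/def2-TZVP this step's barrier goes from 32.5 kcal/mol to 37.0 kcal/mol: by +4.5 kcal/mol. Of its class 502 steps are computed alike: for them that move has a median of +3.3 kcal/mol, and eight of ten lie between +0.8 kcal/mol and +4.5 kcal/mol: this step lies at the upper edge of that span. The barrier at B3LYP-D3(BJ)/def2-SVP with the class's median added came within 2.5 kcal/mol of the barrier at ωB97M-V/def2-TZVP in eight of ten or more of these steps: allow for as much on a next step of the class. On this step itself 32.5 kcal/mol with the median added gives 35.8 kcal/mol, 1.2 kcal/mol from the 37.0 kcal/mol at ωB97M-V/def2-TZVP: within that allowance.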